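`C[CH:8]=[N+:3]=[N-:1].CN(C)C(=O)C[C:9]#[CH:7]>>CN(C)C(=O)C[C:9]1=[CH:7][C@@H:8](C)[N:3]=[N:1]1`

`C[CH:8]=[N+:3]=[N-:1].Fc1cc(F)cc(C[C:9]#[CH:7])c1>>C[C@@H:8]1[N:3]=[N:1][C:9](Cc2cc(F)cc(F)c2)=[CH:7]1`

Taken from left to right as drawn, the one reaction is a 1,3-dipolar cycloaddition of a diazo compound to an alkyne and so is the other.

The single change between the two structures lies in the alkyne: the dimethylcarbamoyl member carries a dimethylcarbamoyl group where the 3,5-difluorophenyl member carries a 3,5-difluorophenyl group. In each member the left-hand side holds two molecules. One is the same diazo compound in both, in which C8 bears a methyl group and a hydrogen and is joined by a double bond to N3, with a second double bond from N3 to N1; the drawing places a positive formal charge on N3 and a negative one on N1. The other is a terminal alkyne, with a triple bond between C7, which bears a hydrogen, and C9, which bears a methylene carbon. The right-hand side of each member is one molecule with a ring of five atoms: C8, N3, N1, C9 and C7. Two bonds form, C8-C7 and N1-C9, and these close the ring. No bond breaks. C8-N3 drops to a single bond, C7-C9 drops to a double bond, and the formal charges on N3 and N1 are gone. The methylene carbon on C9 is bonded to the carbonyl carbon of the dimethylcarbamoyl group in the dimethylcarbamoyl member and to a ring carbon of the 3,5-difluorophenyl group in the 3,5-difluorophenyl member. On both sides of each reaction the changed group stands further off from the atoms whose bonds change: the methylene carbon separates it from C9.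

Neither the kind of energy nor the level changes: each number is an electronic reaction energy at B3LYP-D3(BJ)/def2-SVP; reactants and products keep their gas-phase structures, and the solvent model is applied to these in a single-point calculation; lower means further towards the negative; at 1.0 kcal/mol or less apart, two reaction energies are too close to call; right-hand side less left-hand side, taken between the separate, relaxed molecules of the two sides: that is either member's reaction energy.

Taken in the gas phase, the reaction energy is -58.7 kcal/mol in the dimethylcarbamoyl member's case and -57.4 kcal/mol in the 3,5-difluorophenyl member's, so that the dimethylcarbamoyl member lies 1.3 kcal/mol lower.

In a conductor-like polarizable continuum model of acetonitrile the reaction energy of the dimethylcarbamoyl member is -58.3 kcal/mol and that of the 3,5-difluorophenyl member -58.1 kcal/mol; with a difference of 0.2 kcal/mol no lower member is named.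

The 3,5-difluorophenyl member's reaction energy less the dimethylcarbamoyl member's equals the energy of an exchange on paper, in which the 3,5-difluorophenyl member's reaction runs forwards and the dimethylcarbamoyl member's backwards.

The dimethylcarbamoyl member's reaction energy shifts by +0.4 kcal/mol between the gas phase and the conductor-like model of acetonitrile; the 3,5-difluorophenyl member's shifts by -0.7 kcal/mol; the difference reads +1.3 kcal/mol in the gas phase and +0.2 kcal/mol in the conductor-like model of acetonitrile and so changes by 1.1 kcal/mol.

For 329 pairs from 315 reactions of the class, signs aside, the median is 1.0 kcal/mol for a reaction energy's shift and 0.6 kcal/mol for a difference's change, and 1.6 kcal/mol bounds the change in eight pairs out of ten; a lower member can be named in the gas phase in 261 pairs: in the conductor-like model of acetonitrile the same member is lower in 227, the other in none, and the call is too close in 34; that count includes this pair.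

If the pair is a new one of this class, estimate the difference in the conductor-like model of acetonitrile by the one in the gas phase; eight times out of ten the two lie within 1.6 kcal/mol; the ranking is kept in 227 of 261 ranked pairs; the 0.6 kcal/mol of a difference compares with 1.0 kcal/mol for a reaction energy on its own: larger, though not double; the counts compare one setting with the other and give no verdict on the continuum model.

For this pair the rule is off by 1.1 kcal/mol, a miss within the 1.6 kcal/mol that covers eight pairs in ten; the dimethylcarbamoyl member lies lower in the gas phase, while in the conductor-like model of acetonitrile no lower member can be named.

How often such an estimate holds was counted on some computed cases of the class; for further cases it may hold less often.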